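`CC(C)[C@]1(C)C[C@@H:3]2[CH:7]=[N:8][C@@:6]1(C)[N:9]=[N:4]2`

Which bonds have to be made and broken at C3, C6, N4 and N9 in `CC(C)[C@]1(C)C[C@@H:3]2[CH:7]=[N:8][C@@:6]1(C)[N:9]=[N:4]2>>CC(C)[C@]1(C)C[CH:3]=[CH:7][N:8]=[C:6]1C.[N:4]#[N:9]`?

The step drawn here, read from left to right, is a retro-Diels-Alder loss of dinitrogen from the bicyclic adduct of an azine and an alkene.

C6-N9 breaks and N4-C3 breaks, and these two are gone on the product side. No atoms that stand apart in the reactant become joined in the products. The new multiple bonds lie between atoms that are already neighbours: C6-N8 rises to a double bond, C3-C7 rises to a double bond and N9-N4 rises to a triple bond, while C7-N8 drops to a single bond.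

What is the molecule on the left? The reactant `CC(C)[C@]1(C)C[C@@H:3]2[CH:7]=[N:8][C@@:6]1(C)[N:9]=[N:4]2` has two bridgeheads, C3 and C6, linked by three bridges of two atoms each: C7 and N8, then N4 and N9, and a third bridge of a methylene group and an unlabelled carbon.

What stands on the right? The ring product `CC1=NC=CC[C@@]1(C)C(C)C` has six ring atoms, one of them nitrogen. The other product, `[N:4]#[N:9]`, is dinitrogen, built from N4 and N9.

What sits at the reacting atoms? C3 bears one hydrogen and the methylene group. C6 bears a methyl group and the unlabelled carbon, which carries a second methyl group and an isopropyl group. C7 bears one hydrogen.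

Both levels are run on one set of geometries, from B3LYP-D3(BJ)/def2-SVP; reaction energies are differences between the separate, relaxed molecules of the two sides; all energies are electronic energies in the gas phase. From B3LYP-D3(BJ)/def2-SVP to ωB97M-V/def2-TZVP this step's reaction energy goes from -33.1 kcal/mol to -36.5 kcal/mol: a shift of -3.4 kcal/mol. Among the 538 steps counted for this class, the shift has its median at -3.1 kcal/mol; -3.6 kcal/mol to -2.4 kcal/mol holds eight of ten; among those counted, this step lies inside that span. As to a further step of the class, the estimate of the reaction energy at ωB97M-V/def2-TZVP is the value at B3LYP-D3(BJ)/def2-SVP less 3.1 kcal/mol, with a margin of 0.7 kcal/mol, that span's farthest reach from its median; that margin is on the change of level alone. This step by the rule: -33.1 kcal/mol less 3.1 kcal/mol comes to -36.2 kcal/mol, where ωB97M-V/def2-TZVP gives -36.5 kcal/mol, a gap of 0.3 kcal/mol, inside the margin.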